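The fused ring system with its ring nitrogen and its pair of methyl groups, the methoxyphenyl group on the benzene ring, and the ether oxygen all come through this step untouched, and the ring alkene stays in place as well. Here is the step: `[CuH:3]<-1(<-[CH:1](=[CH2:4]1)CO[C@@H](C)C1c2cc(ccc2NC(C)(C)C=1)-c1ccccc1OC)<-[C]1N(c2c(C)cc(C)cc2C)C=CN1c1c(C)cc(cc1C)C>>[Cu:3]([CH2:4][CH2:1]CO[C@@H](C)C1c2cc(-c3c(OC)cccc3)ccc2NC(C)(C=1)C)<-[C]1N(C=CN1c1c(cc(C)cc1C)C)c1c(C)cc(cc1C)C`

What happens here is an insertion of an alkene into a copper-hydrogen bond that leaves copper on the end carbon. At the start Cu3 bears a dimesityl imidazolylidene carbene. Beside that carbene, the metal carries H3 and holds the end alkene of the allyl ether side-on through C1 and C4. C1 is the inner alkene carbon, bonded to the methylene next to the ether oxygen, and C4 is the terminal one. In the drawing C1-H3 forms, and Cu3-H3 and Cu3-C1 break. OrbMol v2 (a neural network potential) provided both geometries and energies; the potential was trained to reproduce ωB97M-V/def2-TZVPD, and geometries and energies carry a correction from a small network, which learned at that level from related steps but from none that leave copper on the end carbon.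

Now the open points. Which carbon of the alkene takes H3, and which one ends up on Cu3? The drawing set the direction of addition, the calculation did not choose it, and the direction that puts Cu3 on C1 is not told here. Did the ring alkene or any other spot get a turn? No other reactive group of the molecule was tested. Which spin state was used? All three points were computed with paired spins, as a singlet.

Start with the moving hydrogen. Cu3-H3 passes from 1.57 Å before the step to 1.62 Å at the saddle. At the transition state C1-H3 reads 1.58 Å. Does the metal let go of C1 by the saddle point? Cu3-C1 is 2.03 Å both before the step and at the saddle point. And what happens to the alkene link itself? C1-C4 is 1.38 Å before the step and 1.45 Å in the transition state. After the step, Cu3 holds the carbene and the alkyl chain through C4, and C1 has become a methylene inside that chain. What about the lengths there? No bond lengths are quoted for the end, as too few were checked.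

Then the energies. Barriers count from the first minimum, in gas-phase electronic energy. This step has a 14.3 kcal/mol barrier. One initial conformer underlies the barrier. The second minimum sits 19.1 kcal/mol below the first, and the profile carries a return barrier of 33.4 kcal/mol. How is the moving hydrogen treated in these figures? Zero-point energy is left out of the electronic energies, while a hydrogen moves in this step.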